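In `C=[N:4][C:9](C)(C(N)=O)[O:5][CH3:6]>>C=[N:4][CH3:6].C[C:9](C(N)=O)=[O:5]`, C6-N4 has to be made, while C6-O5 and N4-C9 have to be broken. The steps of one class all share one pattern of changing bonds between the same elements; in this step a carbon-nitrogen bond forms, a carbon-nitrogen bond breaks, a carbon-oxygen bond breaks and a carbon-oxygen single bond becomes a double bond; the members are steps that start from one molecule, taken from two public data sets and computed anew. Of a structure only the changing bonds, and which of them have an atom in common, decide on membership; 10 non-hydrogen atoms is the largest member's size.

What is the starting molecule? It is the open-chain `C=[N:4][C:9](C)([O:5][CH3:6])C(N)=O`, and no atom in it carries a formal charge. C9 has four single bonds: to N4, to O5, to a methyl group and to the carbonyl carbon of a primary amide group. C9 bears no hydrogen. N4 has a double bond to a methylene end. O5 is the oxygen of a methoxy group, and the methyl carbon of that group is C6.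

Which atoms react? There are four of them: C6, N4, C9 and O5. Each stands in two of the changing bonds, and at the saddle point these atoms form a ring of four atoms.

What comes out? The step starts from one molecule and ends in two. C6-N4 is the new bond of the imine `C=[N:4][CH3:6]`, where N4 bears the methyl carbon C6 and the methylene end. C9-O5 rises to a double bond in `C[C:9](=[O:5])C(N)=O`, where C9 is a ketone carbon bearing a methyl group and the primary amide group.

The two barriers told here count from the minimum at the reactant end of the path; in this class one molecule passes through the saddle point; all at B3LYP-D3(BJ)/def2-SVP in the gas phase, the geometries and harmonic frequencies too. Vibrations keep half a quantum each even at absolute zero: the zero-point energy; its change on the way to the saddle point goes into the barrier. This step has an electronic barrier of 64.6 kcal/mol; with zero-point energy it stands at 62.2 kcal/mol: a correction of -2.4 kcal/mol. Over 123 counted steps of the class: a median correction of -1.9 kcal/mol, -2.9 kcal/mol to -1.2 kcal/mol for four in five; this step's correction lies inside that range. With 1.9 kcal/mol taken off, the electronic barrier met the barrier with zero-point energy within 1.0 kcal/mol in at least four of five counted steps; the same serves for a further step of the class. Here: 64.6 kcal/mol less 1.9 kcal/mol leaves 62.7 kcal/mol, against 62.2 kcal/mol computed: 0.5 kcal/mol apart, inside the margin.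

How often such an estimate holds was counted on some computed cases of the class; for further cases it may hold less often.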